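Start with the drawing, `c1cc(C2CC2)[c:1]([N:8]=[N+:9]=[N-:2])[n:5]c1>>c1cc(C2CC2)[c:1]2[n:8][n:9][n:2][n:5]2c1`, and look at what sits on and next to the reacting atoms.

As drawn, from left to right, this step is an azide-tetrazole ring closure.

What do you see on the left? You see a pyridine ring whose ring nitrogen is N5. Right beside N5 stands C1, and C1 carries an azide chain that starts at N8, runs through N9 and ends at N2. N9 bears a formal plus charge and N2 a formal minus charge. The ring carbon on the other side of C1 holds a cyclopropyl group, and the other neighbour of N5 is a ring carbon with a hydrogen. And on the right? You see one neutral molecule with two fused rings, one six-membered and one five-membered. The new ring holds C1, N8, N9, N2 and N5, and it shares C1 and N5 with the pyridine ring. Which bond is new? N5-N2 forms, joining the end of the chain to the ring nitrogen. Which bond is gone? None is: no bond breaks in this drawing. In the product, C1-N8 gains double-bond character. N5 now has three bonds, to C1, to N2 and to its ring carbon, and the formal charges on N9 and N2 are gone.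

The comparison is of electronic energies in the gas phase; by reaction energy is meant the difference between the reactant and the product, each at its lowest located minimum; the geometries come from B3LYP-D3(BJ)/def2-SVP and stay the same at both levels.

This step's reaction energy is 0.0 kcal/mol at B3LYP/def2-SVP and -0.5 kcal/mol at B3LYP-D3(BJ)/def2-SVP: a shift of -0.5 kcal/mol.

Among the 401 steps counted for this class, the median shift is -0.8 kcal/mol, with eight of ten between -1.2 kcal/mol and -0.3 kcal/mol; this step, one of those counted, lies inside that span.

For a further step in this class, take 0.8 kcal/mol off its reaction energy at B3LYP/def2-SVP to estimate the one at B3LYP-D3(BJ)/def2-SVP, give or take 0.5 kcal/mol, that span's farthest reach from its median; what the margin covers is the shift's spread among the counted steps, not the error of either level.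

Applied to this step, the rule turns 0.0 kcal/mol into -0.8 kcal/mol (less 0.8 kcal/mol), against -0.5 kcal/mol at B3LYP-D3(BJ)/def2-SVP, a gap of 0.3 kcal/mol, inside the margin.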